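Note to self on this one, starting at the reactant end of the path, with the molecule as drawn on the left of the arrow: `CCCc1ccc[c:8]([O:9][C:6](SC)=[S:5])c1>>CCCc1ccc[c:8]([S:5][C:6](SC)=[O:9])c1`.

The benzene ring carries a propyl chain of three carbons, and C8 stands meta to that chain on the same ring. C8 holds O9, O9 is joined to C6, and C6 carries a double bond to S5 plus a methylthio group. So the left side has the aryl group on oxygen and a carbon-sulfur double bond at C6. The molecule has two sulfur atoms, and only S5 is labelled as taking part.

On the right of the arrow the same atoms are connected differently: C8 holds S5, S5 is joined to C6, and C6 carries a double bond to O9. The methylthio group stays on C6, and the propyl chain stays on the ring. O9, C6 and S5 remain linked on both sides, so what moves is the aryl group, with C8 at its head. As drawn, from left to right, this step is a 1,3 shift of an aryl group from oxygen to sulfur in O-aryl thiono compounds.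

Reading the two sides against each other: C8-S5 forms and C8-O9 breaks. C6-S5 drops to a single bond, and O9-C6 rises to a double bond. C8 is the atom to watch: it trades O9 for S5.

Conventions for these notes: unless something else is named, barriers are counted from the minimum at the reactant end of the path and given in electronic energy, in the gas phase, at B3LYP-D3(BJ)/def2-SVP. Also, charges are IAO charges and bond orders are Wiberg bond orders in the IAO basis. Along the path the bonds change in one stage.

Take C8 with its neighbours S5 and O9: at 3% of the stretch of the path in which the bonds change, the electronic energy at B3LYP-D3(BJ)/def2-SVP in the gas phase is 17.8 kcal/mol above the minimum at the reactant end of the path, with C8-S5 at 2.61 Å (bond order 0.06), C8-O9 at 1.48 Å (0.88).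

Where does the transition state lie? The transition state is reached at 48% of the stretch of the path in which the bonds change.

Judged by the bond orders, where does that put it? Early or late is judged here by the bond orders: on average the two forming and breaking bonds have come 53% of their way at the transition state (early under 40%, late over 60%), which makes it central; the place on the way, in per cent of the stretch, is a second measure.

How high is the top? The climb comes out as a 41.4 kcal/mol barrier in electronic energy above the minimum at the reactant end of the path at B3LYP-D3(BJ)/def2-SVP in the gas phase. Beside it stands a 42.4 kcal/mol barrier in electronic energy above the minimum at the reactant end of the path at ωB97M-V/def2-TZVP//B3LYP-D3(BJ)/def2-SVP in the gas phase.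

Back to C8 with S5 and O9 once the top is crossed: at 49% of the stretch of the path in which the bonds change, the electronic energy at B3LYP-D3(BJ)/def2-SVP in the gas phase is 41.3 kcal/mol above the minimum at the reactant end of the path, with C8-S5 at 2.32 Å (bond order 0.53), C8-O9 at 1.90 Å (0.39). From the point at 49% of that stretch the energy has 53.5 kcal/mol yet to fall to the minimum at the product end of the path. For the step as drawn, the calculation has a reaction energy of -12.2 kcal/mol in electronic energy between the minima at the two ends of the path at B3LYP-D3(BJ)/def2-SVP in the gas phase.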